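The methoxy member: `CO[C:4]1=[CH:1][CH:2]=[CH:5][CH2:8][S:10](=O)(=O)[CH2:7]1>>CO[C:4](/[CH:1]=[CH:2]\[CH:5]=[CH2:8])=[CH2:7].O=[S:10]=O`. The tert-butyl member: `CC(C)(C)[C:4]1=[CH:1][CH:2]=[CH:5][CH2:8][S:10](=O)(=O)[CH2:7]1>>CC(C)(C)[C:4](/[CH:1]=[CH:2]\[CH:5]=[CH2:8])=[CH2:7].O=[S:10]=O`. Each of the two reactions drawn here, read from left to right, is a cheletropic loss of sulfur dioxide from a 2,7-dihydrothiepine 1,1-dioxide to a hexa-1,3,5-triene whose middle double bond is cis along the chain. The single change between the two structures is the group on C4: the methoxy member carries a methoxy group there, joined through its oxygen atom, and the tert-butyl member carries a tert-butyl group, joined through its quaternary carbon. Everything else in the two drawings is identical. Each reactant contains one ring of seven atoms, six of carbon and one of sulfur. Around the ring, C4 is double-bonded to C1, C1 is singly bonded to C2, C2 is double-bonded to C5, and C5 is singly bonded to the methylene carbon C8; C8 is joined to S10, S10 to the methylene carbon C7, and C7 to C4. S10 carries two oxygen atoms, and these stay on it. Two bonds break: C8-S10 and C7-S10. No new bond joins atoms that were apart. C8-C5, C2-C1 and C4-C7 each rise to a double bond, while C5-C2 and C1-C4 each drop to a single bond. C4 loses no bond to a neighbour, and it stands next to C7, an atom that loses its bond to S10. The products are sulfur dioxide, made up of S10 and its two oxygen atoms, and an open chain of six carbons running C7, C4, C1, C2, C5, C8, with the methoxy or tert-butyl group still on C4. The barriers are given in electronic energy, in the gas phase; a barrier means, for both members, the height above the reactant at its lowest located minimum; no lower barrier is named where the two lie within 1.0 kcal/mol; no structure is optimised anew for either level: the geometries are those of B3LYP-D3(BJ)/def2-SVP. At B3LYP/def2-SVP the barrier is 17.0 kcal/mol for the methoxy member and 19.4 kcal/mol for the tert-butyl member: the two lie 2.4 kcal/mol apart, and the methoxy member has the lower barrier. The methoxy member comes to a barrier of 17.4 kcal/mol at B3LYP-D3(BJ)/def2-SVP, the tert-butyl member to one of 20.2 kcal/mol: the two lie 2.8 kcal/mol apart, and the methoxy member has the lower barrier. Set against B3LYP/def2-SVP, B3LYP-D3(BJ)/def2-SVP moves the methoxy member's barrier by +0.4 kcal/mol and the tert-butyl member's by +0.8 kcal/mol; with its sign, as the tert-butyl member's barrier less the methoxy member's, the gap reads +2.4 kcal/mol and then +2.8 kcal/mol: a move of 0.4 kcal/mol. Across 128 counted pairs of 92 reactions in this class, barriers move by 1.6 kcal/mol in the median, gaps by 0.2 kcal/mol, each taken without its sign; in eight of ten pairs the gap moves by 0.7 kcal/mol at most; of the 60 pairs whose gap is called at B3LYP/def2-SVP, the order at B3LYP-D3(BJ)/def2-SVP is the same in 59, the reverse in none and too close to call in 1; this pair is among those counted. For a further pair of this class, the gap at B3LYP-D3(BJ)/def2-SVP is estimated as the gap at B3LYP/def2-SVP, plus or minus 0.7 kcal/mol in eight cases of ten; a single barrier is another matter: its median move, 1.6 kcal/mol, is at least twice the gap's, 0.2 kcal/mol; how true either level is lies outside these numbers. This pair's own move of the gap, 0.4 kcal/mol, lies within the 0.7 kcal/mol that covers eight cases of ten; the pair's order holds: the methoxy member has the lower barrier at B3LYP/def2-SVP and at B3LYP-D3(BJ)/def2-SVP.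

How often such an estimate holds was counted on some computed cases of the class; for further cases it may hold less often.

The barriers are better taken from ωB97M-V/def2-TZVP, which on the same geometries gives 34.6 kcal/mol for the methoxy member and 37.3 kcal/mol for the tert-butyl member.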